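`[H]/N=N\[CH:8]=[CH2:4].O[CH2:6][CH3:7]`

A hydroxyl group sits on C6 of ethanol with the methyl carbon C7 next to it, and in the other molecule a nitrogen-nitrogen double bond, capped by hydrogen at its outer nitrogen, sits on C8 of a vinyl unit: `[H]/N=N\[CH:8]=[CH2:4].O[CH2:6][CH3:7]>>O[CH:6]=[CH2:7].[H]/N=N\[CH2:8][CH3:4]`. Sorted by what happens to the bonds, this step stands with steps that start from two molecules, from a public data set, recomputed at one level, in which likewise two carbon-hydrogen bonds form, two carbon-hydrogen bonds break, a carbon-carbon single bond becomes a double bond and a carbon-carbon double bond becomes a single bond. For the class it counts which bonds change and which of them share an atom, nothing else in the molecules; no member has more than 10 non-hydrogen atoms.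

Ethanol supplies both hydrogens that change places: H6 stands on C6, the carbon that holds the hydroxyl group, and H7 stands on C7. The other molecule, `[H]/N=N\[CH:8]=[CH2:4]`, is a vinyl diazene. Its C8 bears one hydrogen and a nitrogen, and its C4 is a methylene end with two hydrogens. C6-H6 breaks and H6-C8 forms. C7-H7 breaks and H7-C4 forms. C6-C7 rises to a double bond, and C8-C4 drops to a single bond. At the saddle point C6, C7, H7, C4, C8 and H6 form a ring of six atoms. New in the products are vinyl alcohol, where C6 now bears the hydroxyl group and one hydrogen on a double bond to C7, and an ethyl group on nitrogen, where C8 bears two hydrogens and C4 three.

Measured from the separated molecules, the two barriers share one level, B3LYP-D3(BJ)/def2-SVP, which also gave geometries and harmonic frequencies; each gas counts as ideal, 1 atm, 298.15 K; in this class two molecules meet at the saddle point. To reach a free energy of activation the electronic barrier is corrected for zero-point energy, for thermal enthalpy and, through minus the temperature times its change, for entropy. This step has an electronic barrier of 39.2 kcal/mol; in free energy it stands at 48.6 kcal/mol: a correction of +9.4 kcal/mol. Taken alone the entropy term amounts to +13.3 kcal/mol; joining two freely moving molecules into one unit at the saddle point trades translation and rotation for vibration. Counted over 74 of the class's steps, the correction has a median of +8.1 kcal/mol; the middle four fifths reach from +7.2 kcal/mol to +9.0 kcal/mol; the step told here lies over that range. With 8.1 kcal/mol added, the electronic barrier met the barrier in free energy within 0.9 kcal/mol in at least four of five counted steps; the same serves for a further step of the class. Tried on this step: 39.2 kcal/mol and 8.1 kcal/mol add up to 47.3 kcal/mol; the calculation gives 48.6 kcal/mol: 1.3 kcal/mol off, outside the margin.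

How often such an estimate holds was counted on some computed cases of the class; for further cases it may hold less often.

This step's electronic barrier is better taken from ωB97M-V/def2-TZVP, which on the same geometries gives 50.2 kcal/mol.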